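Student: Which bonds have to be made and broken in `Cc1ccc(C[CH2:5][C:1](=O)[CH:4]=[N+:6]=[N-:3])cc1>>Cc1ccc(C[CH2:5][CH:4]=[C:1]=O)cc1.[N:6]#[N:3]`?

Tutor: One bond has to be made, C5-C4, and two have to be broken, C5-C1 and C4-N6. As drawn, from left to right, this step is a Wolff rearrangement. Take the molecule on the left, `Cc1ccc(C[CH2:5][C:1](=O)[CH:4]=[N+:6]=[N-:3])cc1`, from one end to the other. At one end stands a benzene ring with a methyl group and, para to that methyl group, a chain that begins with two methylene carbons. The second of these is C5, and it is bonded to the carbonyl carbon C1. C1 bears its oxygen by a double bond and has C4 as its other neighbour. C4 bears one hydrogen and the diazo group: it is double-bonded to N6, which carries the formal positive charge, and N6 is double-bonded to N3, which carries the formal negative charge. The reactant is therefore a diazo ketone, and C1 stands between C5 and the diazo carbon C4. As drawn, C5 and C4 share C1 as a neighbour and have no bond to each other.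

Now the changes. C5-C1 breaks and C5-C4 forms, so C5 has C1 as its partner on the left and C4 as its partner on the right. C4-N6 breaks, and the two nitrogen atoms stand apart as a separate molecule, `[N:6]#[N:3]`, in which N6-N3 is drawn as a triple bond. C1-C4 rises to a double bond. The methyl group and the benzene ring carry no labels, and their bonds are the same on both sides.

What is new on the right is the ketene `Cc1ccc(C[CH2:5][CH:4]=[C:1]=O)cc1`: C4 now bears C5 and its hydrogen, and C1 bears its oxygen and a double bond to C4. Neither product carries a formal charge.

Counted from the reactant at its lowest located minimum; in this class one molecule passes through the saddle point; all at B3LYP-D3(BJ)/def2-SVP, geometries and harmonic frequencies too, as an ideal gas at 298.15 K and 1 atm. The Gibbs free energy of activation is the electronic barrier plus the changes in zero-point energy and thermal enthalpy, plus the entropy term, which is minus the temperature times the change in entropy. This reaction's barrier: 43.0 kcal/mol in electronic energy, 37.6 kcal/mol in free energy; the correction is -5.4 kcal/mol. The entropy term alone comes to -2.4 kcal/mol: a single molecule keeps its translation and nearly all its rotation on the way to the saddle point. 104 reactions counted for the class: a median correction of -4.9 kcal/mol, four in five between -5.6 kcal/mol and -3.6 kcal/mol; here it lies inside that range. What to try on a further reaction of the class: take off 4.9 kcal/mol, allow a margin of 1.3 kcal/mol; at least four cases in five stayed inside that. 43.0 kcal/mol less 4.9 kcal/mol leaves 38.1 kcal/mol; computed: 37.6 kcal/mol; the gap, 0.5 kcal/mol, lies inside the margin.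

How often such an estimate holds was counted on some computed cases of the class; for further cases it may hold less often.

On the same geometries the more reliable ωB97M-V/def2-TZVP gives this step an electronic barrier of 32.5 kcal/mol.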